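Start with what you can read off the drawing: `C/[CH:2]=[CH:4]/[CH:9]=[CH:7]/c1ccccc1.N#C[C:8]#[CH:1]>>C[C@@H:2]1[CH:4]=[CH:9][C@H:7](c2ccccc2)[CH:1]=[C:8]1C#N`. What sits on the reacting atoms? C2 carries a methyl group and C7 carries a phenyl group, and these two carbons are the ends of the chain C2, C4, C9, C7. In the other molecule, C8 carries the cyano group and C1 carries a hydrogen. Two bonds must form, C2-C8 and C7-C1, so the product has a ring of six atoms. C4-C9 rises to a double bond, while C2-C4 and C9-C7 drop to single bonds. C8-C1 drops to a double bond. The step drawn here, read from left to right, is a Diels-Alder reaction with an alkyne as the dienophile.

How high should the climb be? The forecaster reasoned that the cyano group on C8 would lower the empty orbital of the triple bond. The forecaster judged a triple bond with one cyano group to be moderately reactive. The forecaster thought that pairing C8 with the methyl-bearing C2 would be poorly matched, which should raise the barrier a bit. It reasoned that bonding at two substituted carbons would add some cost, and it expected a further cost from twisting the phenyl group. And the overall energy? The forecaster reasoned that turning two pi bonds into two sigma bonds would release a great deal of energy. It expected the lost conjugation between phenyl group and diene to offset part of that.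

Now to the calculation, where unless something else is named, an energy here is an electronic energy at ωB97M-V/def2-TZVP on geometries from B3LYP-D3(BJ)/def2-SVP in the gas phase and a barrier is counted from the separated molecules. How high is the saddle point? The calculation finds a 17.2 kcal/mol barrier at ωB97M-V/def2-TZVP//B3LYP-D3(BJ)/def2-SVP in the gas phase, in electronic energy, above the separated molecules. The blind forecast of 23.0 kcal/mol for the barrier in electronic energy above the separated molecules at ωB97M-V/def2-TZVP//B3LYP-D3(BJ)/def2-SVP in the gas phase proved 5.8 kcal/mol too high.

Now hold the structures fixed and change the level. One set of structures, the saddle point and the minima on both sides as optimised at B3LYP-D3(BJ)/def2-SVP, gives a barrier in electronic energy above the separated molecules in the gas phase of 11.7 kcal/mol at B3LYP-D3(BJ)/def2-SVP, 14.5 kcal/mol at M06-2X/6-31G(d), 11.2 kcal/mol at PBE0-D3(BJ)/def2-TZVP, 16.6 kcal/mol at ωB97X-D/6-311+G(d,p) and 17.2 kcal/mol at ωB97M-V/def2-TZVP. Next, compare each with the geometry's own level. Going from B3LYP-D3(BJ)/def2-SVP to M06-2X/6-31G(d)//B3LYP-D3(BJ)/def2-SVP, in electronic energy in the gas phase, raises the barrier, counted from the separated molecules, by 2.8 kcal/mol. What about the next one? Going from B3LYP-D3(BJ)/def2-SVP to PBE0-D3(BJ)/def2-TZVP//B3LYP-D3(BJ)/def2-SVP, in electronic energy in the gas phase, moves the barrier, counted from the separated molecules, by 0.5 kcal/mol: the two values count as about the same. And the third comparison? Going from B3LYP-D3(BJ)/def2-SVP to ωB97X-D/6-311+G(d,p)//B3LYP-D3(BJ)/def2-SVP, in electronic energy in the gas phase, raises the barrier, counted from the separated molecules, by 4.9 kcal/mol.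

Last comes the medium, with two continuum models for each of two solvents. The barrier, counted from the separated molecules, moves by 0.4 kcal/mol on the way from the gas phase into a conductor-like polarizable continuum model of acetonitrile, at B3LYP-D3(BJ)/def2-SVP, in electronic energy: the two values count as about the same; the barrier, counted from the separated molecules, moves by 0.5 kcal/mol on the way from the gas phase into the SMD (solvation model based on density) continuum model of acetonitrile, at B3LYP-D3(BJ)/def2-SVP, in electronic energy: the two values count as about the same. In the other solvent, the barrier, counted from the separated molecules, moves by 0.3 kcal/mol on the way from the gas phase into a conductor-like polarizable continuum model of toluene, at B3LYP-D3(BJ)/def2-SVP, in electronic energy: the two values count as about the same; the barrier, counted from the separated molecules, moves by 0.8 kcal/mol on the way from the gas phase into the SMD (solvation model based on density) continuum model of toluene, at B3LYP-D3(BJ)/def2-SVP, in electronic energy: the two values count as about the same.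

Where does the step lead? The path shows a -61.8 kcal/mol reaction energy at ωB97M-V/def2-TZVP//B3LYP-D3(BJ)/def2-SVP in the gas phase, in electronic energy, between the minima at the two ends of the path. The same path also shows a -56.8 kcal/mol reaction energy at B3LYP-D3(BJ)/def2-SVP in the gas phase, in electronic energy, between the minima at the two ends of the path. The separate molecules give a -63.6 kcal/mol reaction energy at ωB97M-V/def2-TZVP//B3LYP-D3(BJ)/def2-SVP in the gas phase, in electronic energy, between the separate, relaxed molecules of the two sides. The blind forecast of -45.0 kcal/mol for the reaction energy in electronic energy between the separate, relaxed molecules of the two sides at ωB97M-V/def2-TZVP//B3LYP-D3(BJ)/def2-SVP in the gas phase proved 18.6 kcal/mol too high.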